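On seeing `Cc1ccc2cnc([C@H](CO)[OH:8])cc2c1.CN(C)c1cc[n+:7]([C:2](C)=O)cc1.CC(C)C(=O)[O-:6]>>Cc1ccc2cnc([C@H](CO)[O:8][C:2](C)=O)cc2c1.CC(C)C(=O)[OH:6].CN(C)c1cc[n:7]cc1`, the forecaster thought of one transition state for the whole change. The step is an acyl transfer from an acyl pyridinium ion to an alcohol, with a carboxylate taking the proton. The forecaster was given the structures, the changing bonds, the method and the questions, but no number. In the substrate, O8 carries H8 and stands on the stereocentre that also bears a hydroxymethyl group and the fused ring system. In the acetyl dimethylaminopyridinium, the acetyl carbon C2 is bonded to N7 of the positively charged ring. O6 is an oxygen of the isobutyrate. O8-C2 and H8-O6 form, while C2-N7 and O8-H8 break.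

The forecaster expected the reactants to lie as a tightly bound ion pair in the gas phase. That electrostatic stabilisation should lower their energy. The forecaster argued that the dimethylamino group should also temper the electrophilicity of C2. Against these points, it reasoned that the strong base should activate the alcohol. The forecaster also reasoned that charge neutralisation should make the step strongly downhill. The main cost should lie in reorganising the ion pair and bending the planar acyl group toward tetrahedral geometry. The forecaster judged this balance to give one figure for the barrier.

For the transition state, the forecaster expected attack and proton removal to be advanced. The carboxylate was thought to be a strong base in the gas phase, so the proton should begin moving early. Alkoxide character should develop only as O8 approaches C2. O8-C2 should therefore be a long, partly formed bond. O8-H8 should be clearly stretched beyond a normal hydroxyl bond.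

Structures and energies rest on a neural network potential, OrbMol v2. The potential approximates ωB97M-V/def2-TZVPD. The electronic energies were corrected by a small network trained on like steps at the potential's target DFT level. Gas-phase electronic energy is meant, measured from the starting minimum; in that minimum the molecules form a single complex. The overall step carries a -11.3 kcal/mol reaction energy between the two end minima, where the products stay together as one complex. For the climb to the transition state, the calculation arrives at a barrier that comes to 12.0 kcal/mol. The blind forecast of 10.0 kcal/mol for the barrier proved 2.0 kcal/mol too low. The start is one located arrangement of the partners, in one conformer, which need not be the lowest.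

Now the geometry of the transition state. Bond orders are of Wiberg's kind, taken from GFN2-xTB. On the side of the pyridine nitrogen, the computed structures show a C2-N7 distance of 1.46 Å at the path's reactant end and C2-N7 measuring 1.54 Å in the transition state. The same saddle point carries a C2-N7 bond order of 0.80. The bond that the isobutyrate oxygen makes to the proton appears with an H8-O6 bond order of 0.48. Its lengths are H8-O6 measuring 0.98 Å in the path's last minimum and H8-O6 measuring 1.16 Å in the transition structure. Turning to the bond between the substrate's oxygen and the acetyl carbon, the computed saddle point shows an O8-C2 bond order of 0.38. The lengths of this bond are O8-C2 measuring 1.37 Å at the path's end and O8-C2 measuring 1.88 Å in the transition structure. The guess of 1.80 Å for O8-C2 turned out 0.08 Å too short. The hydroxyl bond of the substrate appears with an O8-H8 bond order of 0.34. Its lengths are O8-H8 measuring 0.99 Å at the reactant end of the path and O8-H8 measuring 1.25 Å at the transition state. The guess of 1.12 Å for O8-H8 lay 0.13 Å too short. Zero-point energy is not part of the electronic energies, and a hydrogen moves in this step. Not drawn is a hydrogen bond at all three points, from a hydroxyl hydrogen that stays on its atom to an oxygen (two bonds from O6). The path ends with the pyridine off the carbon, and a shallow adduct in between cannot be ruled out at the reference level.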